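`C/[C:6](=[N:2]\c1ccc(Cl)cc1)[O:7][c:4]1ccccc1`

A methyl group sits on C6, a para-chlorophenyl ring on N2 and a phenyl ring on O7, attached through its ring carbon C4, in the reactant of this step: `C/[C:6](=[N:2]\c1ccc(Cl)cc1)[O:7][c:4]1ccccc1>>C[C:6]([N:2](c1ccc(Cl)cc1)[c:4]1ccccc1)=[O:7]`.

The step drawn here, read from left to right, is a Chapman rearrangement.

What is the molecule on the left, then? You are looking at an aryl imidate: C6 carries a double bond to N2 and a single bond to O7. N2 has two neighbours there, C6 and the ring carbon of the para-chlorophenyl group. O7 also has two neighbours, C6 and C4, and C4 is a ring carbon that bears no hydrogen.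

And the molecule on the right? You now have an amide, with O7 bound to C6 alone. N2 has three neighbours on this side: C6, C4 and the ring carbon of the para-chlorophenyl group. The nitrogen therefore bears two different aryl rings, while C6 bears the methyl group, O7 and N2.

Which bond is new? C4-N2 forms, joining the phenyl ring to the nitrogen. Which bond is gone? C4-O7 breaks, and C4 passes from O7 to N2. What happens at C6 in the drawing? O7-C6 rises to a double bond, and C6-N2 drops to a single bond. Does any atom enter or leave? No: the two molecules are isomers.

Each reaction energy is taken between the reactant and the product, each at its lowest located minimum; both levels are run on one set of geometries, from B3LYP-D3(BJ)/def2-SVP; all energies are electronic energies in the gas phase.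

For this step the calculation gives a reaction energy of -12.6 kcal/mol at B3LYP/def2-SVP and of -16.1 kcal/mol at B3LYP-D3(BJ)/def2-SVP: a shift of -3.5 kcal/mol.

For this class (151 counted steps), the shift has its median at -2.4 kcal/mol; -3.4 kcal/mol to -1.7 kcal/mol holds eight of ten; this step, one of those counted, lies under that span.

For a further step in this class, the reaction energy at B3LYP-D3(BJ)/def2-SVP is estimated as the one at B3LYP/def2-SVP less 2.4 kcal/mol, give or take 1.0 kcal/mol, that span's farthest reach from its median; the margin is on the shift between the two levels alone, not on how accurate either level is.

On this step: -12.6 kcal/mol less 2.4 kcal/mol gives -15.0 kcal/mol; the calculation at B3LYP-D3(BJ)/def2-SVP has -16.1 kcal/mol; the difference, 1.1 kcal/mol, is outside the margin.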